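Reading this as someone who makes molecules: two small building blocks go in, one ring comes out. At the reactant end of the path the two are still separate molecules, and the reaction as drawn runs `CC(C)C[C:2]([C:4](C)=[O:3])=[C:9]=[O:8].C[C:1]#[CH:10]>>CC(C)C[c:2]1[c:4](C)[o:3][cH:10][c:1](C)[c:9]1=[O:8]`.

Take the oxoketene. C9 is the ketene carbon: it carries O8 and is double bonded to C2. C2 also holds the isobutyl chain and is joined by a single bond to C4. C4 is a ketone carbon with a methyl group and its oxygen, O3. So the molecule offers a chain of four atoms, O3, C4, C2 and C9, with a double bond at each end of it.

The other molecule is the alkyne. C1 carries the methyl group, C10 carries the hydrogen, and a triple bond joins the two.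

Two bonds form, O3-C10 and C9-C1, and they tie the alkyne across the two ends of that chain. The product is a ring of six atoms, five carbons and one oxygen. Going round it, one meets C2, C4, O3, C10, C1 and C9. The isobutyl chain stays on C2, and the two methyl groups stay on C4 and C1. The drawing shows other changes too. C4-C2 rises to a double bond. O3-C4 drops to a single bond. C2-C9 drops to a single bond. C10-C1 ends as a double bond.

As drawn, from left to right, this step is a [4+2] cycloaddition of an alpha-oxoketene with an alkyne to a 4H-pyran-4-one.

Now the energies and the bonds need a common footing. In what comes, barriers are counted from the complex of the two partners; unless something else is named they are given in electronic energy, in the gas phase, at B3LYP-D3(BJ)/def2-SVP. Likewise, by bond order is meant the Wiberg bond order in the IAO basis, by charge the IAO charge.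

Take the pairs that join, O3 with C10 and C9 with C1: at 2% of the stretch of the path in which the bonds change the electronic energy at B3LYP-D3(BJ)/def2-SVP in the gas phase is 14.7 kcal/mol above the complex of the two partners, with O3-C10 at 2.42 Å (bond order 0.05), C9-C1 at 2.50 Å (0.08).

Where on the path does the transition state lie? The transition state lies at 33% of the stretch of the path in which the bonds change. Judged by how far the bond changes have come, the transition state is early.

How high is the climb to that point? The climb comes out as a barrier of 22.2 kcal/mol in electronic energy above the complex of the two partners at B3LYP-D3(BJ)/def2-SVP in the gas phase. Beside it stands a barrier of 28.3 kcal/mol in electronic energy above the complex of the two partners at ωB97M-V/def2-TZVP//B3LYP-D3(BJ)/def2-SVP in the gas phase. The path has a single stage.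

Then the atoms to watch are again O3, C10, C9 and C1: at 74% of the stretch of the path in which the bonds change the electronic energy at B3LYP-D3(BJ)/def2-SVP in the gas phase is 10.6 kcal/mol below the complex of the two partners, with O3-C10 at 1.75 Å (bond order 0.79), C9-C1 at 1.60 Å (0.90).

At 74% of that stretch the path is not yet at its end: the energy there lies 50.9 kcal/mol above the minimum at the product end of the path. The step comes out with a -61.5 kcal/mol reaction energy in electronic energy between the minima at the two ends of the path at B3LYP-D3(BJ)/def2-SVP in the gas phase.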